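Which bonds have to be made and broken in `[c:6]1c(F)cc(C(c2sc(-c3cc(C)c(O)c(C)c3)cc2)=O)c(c1OC[CH:7]=[CH2:8])C>>c1(c(C)cc(cc1C)-c1sc(C(c2c(C)c3[c:6](c(c2)F)[C@@H:7](CO3)[CH2:8])=O)cc1)O`? C7-C6 forms. C8-C7 becomes single.

What sits on or next to these atoms? C6 is the ring carbon drawn with an open valence. One of its ring neighbours bears the fluorine, and the other bears the oxygen of the allyl group. The ring carbon opposite C6 bears the ketone. That oxygen is joined to a methylene carbon, which is joined to C7, the inner alkene carbon. C8 is the terminal alkene carbon. Both reacting atoms belong to one molecule, so a new ring closes. In the product, C8 is a methylene group that carries the radical.

The step is an attack of an aryl radical on an allyl group that makes a five-membered ring.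

What has to be known now? How long is the alkene bond in the reactant? How far apart are C7 and C6 at the transition state, and how much has C8-C7 stretched there? The alkene of the allyl group comes with C8-C7 measuring 1.32 Å at the reactant end of the path. Between the two sides lies a structure with a C7-C6 separation of 2.35 Å at the saddle point, beside a C8-C7 distance of 1.34 Å at the saddle. And on the far side of it? The new ring has a C7-C6 distance of 1.52 Å at the product end, with C8-C7 of length 1.49 Å at the product end.

Energies come next. For all of them, the measure is gas-phase electronic energy, from the minimum at the start of the path. The source of the structures and energies is a neural network potential, OrbMol v2.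

How high is the climb? The computation yields a barrier that comes to 2.9 kcal/mol. And what separates the two sides in energy? For this step, the computation gives a reaction energy that comes to -36.0 kcal/mol from one end of the path to the other. The path was traced from one initial conformer. The potential was built to copy ωB97M-V/def2-TZVPD.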